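Five atoms make up the ring in which the bonds change at the saddle point, and the reaction as drawn shows them by their labels: `C1CC1[N+:2](=[CH2:8])[O-:3].C1[CH:5]=[CH:6]1>>C1CC1[N:2]1[CH2:8][C@H:5]2C[C@H:6]2[O:3]1`. They are C8, N2 and O3 from one molecule and C5 and C6 from the other, and the transition state is exo. As drawn, from left to right, this step is a 1,3-dipolar cycloaddition of a nitrone to an alkene.

Which molecule brings N2? It is `[CH2:8]=[N+:2]([O-:3])C1CC1`. N2 carries a formal positive charge, stands in a double bond to C8 and in a single bond to O3, and O3 carries a formal negative charge. The chain C8, N2, O3 therefore has C8 and O3 as its two ends.

What stands on those three atoms? C8 is a methylene end with two hydrogens. O3 is bonded to N2 alone. N2 bears a cyclopropyl group as its third substituent, attached through one carbon of that three-membered ring. This group sits directly on the central atom of the chain, and its carbons stand outside the list of reacting atoms.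

Which molecule brings C5 and C6? It is the cyclopropene `[CH:6]1=[CH:5]C1`. C5 and C6 are joined by the double bond, and each bears one hydrogen. An unlabelled methylene carbon is bonded to both of them, which places the double bond inside a three-membered ring. As drawn, C5 and C6 carry the same groups.

Which bonds change between the drawn ends? Two bonds form: C8-C5 joins the methylene end of one partner to the alkene carbon C5, and O3-C6 joins the oxygen to the alkene carbon C6. C8-N2 drops to a single bond. C5-C6 drops to a single bond as well. N2 and O3 carry formal charges in the reactant and none in the product.

What does the product look like? In `C1CC1[N:2]1[CH2:8][C@H:5]2C[C@H:6]2[O:3]1` a five-membered ring with a nitrogen and an oxygen side by side shares a carbon-carbon edge with a three-membered ring. N2 is now bonded to C8, to O3 and to the cyclopropyl group. O3 links N2 to C6, and C8 links N2 to C5.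

How far a bond has come means the share that it has made of its change in Wiberg bond order between the path's two ends; energies are electronic, at B3LYP-D3(BJ)/def2-SVP, in the gas phase, counted from the complex of the two partners. The barrier comes to 6.1 kcal/mol, the reaction energy to -46.4 kcal/mol. At the saddle point C8-C5 measures 2.27 Å (bond order 0.30) and O3-C6 measures 2.24 Å (bond order 0.25). At the saddle point the two forming bonds have come 26% of their way on the mean; its class, 415 steps computed alike, has a median of 39%, with eight of ten from 30% to 42%: this step lies under the lower end of that span. Of these steps the half with a reaction energy of -20.9 kcal/mol or under has its saddle points at a median of 37%, the other half at 41%: in this class the bonds have come less far at the saddle points of the more downhill steps; this step is of the more downhill half. Three classes, computed alike and ordered by their median reaction energies, each with that median and, behind it, the median of how far the bonds have come at its saddle points: 196 steps of the kind a retro-Diels-Alder loss of dinitrogen from the bicyclic adduct of an azine and an alkene: -35.2 kcal/mol, 39%; this step's own class, 415 steps: -20.9 kcal/mol, 39%; 210 steps of the kind a Diels-Alder reaction of an azine with an alkene: -7.0 kcal/mol, 42%. Within 9 points of the median of this step's class: there lie eight of ten or more of its steps, and so much a next step of the class has to allow for; less far the more downhill that next step is. At the more reliable ωB97M-V/def2-TZVP the median reaction energy for the Diels-Alder reaction of an azine with an alkene would be about -13 kcal/mol in place of -7.0 kcal/mol.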